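On first seeing the two structures, the forecaster thought of a vinyl group that would move from one carbon to another while a small ring closes. The starting material is `C=[CH:9][C:4](=O)C/[C:3](C)=[CH:5]/N`, an open chain with a vinyl ketone at one end and an amino-substituted double bond at the other. The product is `C=[CH:9][CH:5](N)[C:3]1(C)C[C:4]1=O`, in which a three-membered ring carries the ketone. Written out by labels, C4-C3 forms, C5-C9 forms, and C4-C9 breaks. The double bond C3-C5 drops to a single bond in the same step. C9 is the inner carbon of the vinyl group, C4 the carbonyl carbon, C3 the carbon with the methyl group, and C5 the carbon that bears the amino group.

The forecaster reasoned that the four carbons would all have to come within bonding distance of one another. It reasoned that the amino group should push electron density toward C3, so that C3 would be the carbon to attack C4. It also expected the amino group to steady any positive character on C5 as C9 arrives. Against this help, the forecaster argued that the vinyl group would have to leave a conjugated ketone, and that the bond to be given up should be a strong one. The forecaster judged that the small-ring ketone would be costly to make, so that the step should run against the energy. From that it inferred that the transition state would look like the product and that the barrier would be a demanding one. On the lengths, the forecaster pictured C4-C3 as something like a stretched single bond by then, and it expected C5-C9 to be the longer contact, since it would join two carbons that start out flat and apart.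

Now to the calculation, geometry to begin with. At the saddle point the reacting atoms form a ring of four atoms. For the ring-closing bond the optimised structure has C4-C3 at 1.59 Å at the transition state, against C4-C3 at 1.47 Å at the product end of the path. The blind forecast of 1.95 Å for C4-C3 at the transition state was 0.36 Å too long. The bond that takes up the migrating vinyl carbon comes next, and the computed geometry shows C5-C9 at 1.87 Å, to be set beside C5-C9 at 1.52 Å at the product end of the path. On this second distance, the blind forecast of 2.15 Å for C5-C9 at the transition state was 0.28 Å too long. The bond being given up is found with C4-C9 at 1.85 Å, having started as C4-C9 at 1.50 Å at the reactant end of the path.

How far have the bonds come by that point? A word on the bookkeeping: the charges are IAO charges and the bond orders are of Wiberg's kind, in the IAO basis, at B3LYP-D3(BJ)/def2-SVP. By that count, C4-C3 stands at 75% of its change in bond order at the transition state, and C5-C9 stands at 54% of its change in bond order. For the departing bond, C4-C9 stands at 52% of its change in bond order. The former double bond is left with a bond order of 1.04 for C3-C5. Across the set, the three forming and breaking bonds have made 60% of their change in bond order on average. As to where the saddle point lies between the two ends, the blind forecast that the transition state would be late holds: the transition state is late. In the calculation along the path the bonds change in one stage, with a synchronicity of 0.88 at the transition state.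

What remains is the height of the climb. For the energies, barriers are counted from the minimum at the reactant end of the path; unless something else is named they are given in electronic energy, in the gas phase, at ωB97M-V/def2-TZVP//B3LYP-D3(BJ)/def2-SVP. The two ends of the path are separated by a reaction energy in electronic energy between the minima at the two ends of the path at ωB97M-V/def2-TZVP//B3LYP-D3(BJ)/def2-SVP in the gas phase that comes to 26.7 kcal/mol. The step itself faces a barrier of 84.3 kcal/mol in electronic energy above the minimum at the reactant end of the path at ωB97M-V/def2-TZVP//B3LYP-D3(BJ)/def2-SVP in the gas phase. Set against that figure, the blind forecast of 45.0 kcal/mol for the barrier in electronic energy above the minimum at the reactant end of the path at ωB97M-V/def2-TZVP//B3LYP-D3(BJ)/def2-SVP in the gas phase was 39.3 kcal/mol too low.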